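Study notes on `[H]/N=[CH:6]\[CH2:3]C.N[CH:5]=[O:2]>>[H]/N=[CH:6]\[O:2][CH:5](N)[CH2:3]C`.

The forecaster thought of a four-centre group transfer when it saw these structures. Before following that thought, I read the drawing. On one side the ethyl group stands on the imine carbon C6, through C3. On the other side C5 is double-bonded to O2 and carries an amino group. In the product O2 links C5 to C6, and C5 carries the ethyl group through C3. C3-C5 forms, C6-O2 forms, C3-C6 breaks and C5-O2 drops to a single bond. C6 keeps its hydrogen and its double bond to nitrogen, and the N-H bond stays as drawn. C5 keeps its amino group and its hydrogen. The reacting atoms C3, C6, O2 and C5 make a ring of four atoms at the transition state. Partner A is `[H]/N=[CH:6]\[CH2:3]C`, which bears C3 and C6, and partner B is `N[CH:5]=[O:2]`, which bears O2 and C5.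

Now the forecast, written down before any number. The forecaster reasoned that a thermal four-centre exchange of a single bond with a double bond would be electronically disfavoured. It thought the migrating ethyl carbon would have no lone pair or pi system to bridge the two carbons. The forecaster argued that the carbon-carbon bond being broken would be strong and that nothing in the product would compensate well. It judged the loss of the amide carbonyl to be a further cost. It also reasoned that the alkyl would be a poor leaving fragment. The forecaster inferred a barrier in the range of forbidden four-centre alkyl shifts from these points. It expected C3 to stand roughly midway between C5 and C6 at the transition state. It expected C3-C5 to be the longer of the two partial bonds. The forecaster expected a central transition state because three bonds would change in concert and the overall energy change would be roughly neutral to mildly uphill.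

Now the optimised structure, lengths to begin with. With C3-C6, the path starts from C3-C6 at 1.51 Å at the reactant end of the path and reaches C3-C6 at 2.08 Å at the transition state. The forecast of 2.08 Å for C3-C6 was exactly right, which counts as a hit. The new bond to C5 ends as C3-C5 at 1.54 Å at the product end of the path, and the saddle point has C3-C5 at 2.34 Å at the transition state. The forecast of 2.18 Å for C3-C5 was 0.16 Å too short. At the oxygen end, the optimised structure has C6-O2 at 1.64 Å, and the product end has C6-O2 at 1.35 Å at the product end of the path.

The saddle point carries a single imaginary frequency of 751i cm-1. Within that mode, C6-O2 makes up 46% of the stretching of the three forming and breaking bonds in the imaginary mode; C3-C6 makes up 34% of the stretching of the three forming and breaking bonds in the imaginary mode; C3-C5 makes up 20% of the stretching of the three forming and breaking bonds in the imaginary mode.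

Next question: how far has each bond come? Charges are IAO charges and bond orders are Wiberg bond orders in the IAO basis, at B3LYP-D3(BJ)/def2-SVP. The saddle point has a bond order of 0.23 for C3-C5 at the transition state, a bond order of 0.57 for C6-O2 and a bond order of 0.44 for C3-C6. The carbonyl bond has a bond order of 1.26 for C5-O2. Put as progress, C3-C5 has covered 23% of the way to its product bond order, C6-O2 has covered 53% of the way to its product bond order and C3-C6 has covered 57% of the way to its product bond order. On average the three forming and breaking bonds stand at 44% of their change in bond order, with a synchronicity of 0.76 at the transition state. The blind forecast that the transition state would be central holds: the saddle point is central. The path has a single stage.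

Charge between the partners comes next: partner A has taken up 0.18 e of charge at the transition state, and partner B has given up 0.18 e of charge at the transition state. Atom by atom, the path takes us from C3 with a charge of -0.26 e at the reactant end of the path to C3 with a charge of -0.41 e at the transition state. On the orbitals, the gap from the HOMO of partner B to the LUMO of partner A at B3LYP-D3(BJ)/def2-SVP, 7.0 eV, is smaller than the gap from the HOMO of partner A to the LUMO of partner B at B3LYP-D3(BJ)/def2-SVP, 7.7 eV.

Energy goes at the end of these notes. What follows is electronic energy at ωB97M-V/def2-TZVP on geometries from B3LYP-D3(BJ)/def2-SVP in the gas phase wherever nothing else is named, with each barrier counted from the separated molecules. Begin with what it costs to bring each partner to its saddle-point geometry. Partner A needs an electronic distortion energy of partner A of 70.8 kcal/mol at B3LYP-D3(BJ)/def2-SVP in the gas phase. Partner B needs an electronic distortion energy of partner B of 9.0 kcal/mol at B3LYP-D3(BJ)/def2-SVP in the gas phase. Between the two, the calculation has an electronic interaction energy of 2.3 kcal/mol between the two distorted partners at the transition state at B3LYP-D3(BJ)/def2-SVP in the gas phase. The 70.8 kcal/mol of electronic energy to distort partner A, the 9.0 kcal/mol of electronic energy to distort partner B and the electronic interaction energy of 2.3 kcal/mol between them add up to the barrier of 82.1 kcal/mol in electronic energy above the separated molecules at B3LYP-D3(BJ)/def2-SVP in the gas phase. The number these notes keep is a barrier in electronic energy above the separated molecules at ωB97M-V/def2-TZVP//B3LYP-D3(BJ)/def2-SVP in the gas phase that comes to 87.2 kcal/mol. The blind forecast of 62.0 kcal/mol for the barrier in electronic energy above the separated molecules at ωB97M-V/def2-TZVP//B3LYP-D3(BJ)/def2-SVP in the gas phase was 25.2 kcal/mol too low.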